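`CC(C)(C)[CH:7]=[C:6]=O.O=[C:8]=[CH:9]F`

The bonds to be made, C7-C8 and C6-C9, and the double bonds to be reduced to single bonds, C7-C6 and C9-C8, all lie between the labelled carbons of `CC(C)(C)[CH:7]=[C:6]=O.O=[C:8]=[CH:9]F>>CC(C)(C)[C@@H:7]1[C:6](=O)[C@@H:9](F)[C:8]1=O`. As drawn, from left to right, this step is a [2+2] cycloaddition of two ketenes to a cyclobutane-1,3-dione. The left-hand molecule, `CC(C)(C)[CH:7]=[C:6]=O`, is a ketene that carries a tert-butyl group: C7 bears that group and one hydrogen and is double-bonded to C6, and C6 is double-bonded to its oxygen. The right-hand molecule, `O=[C:8]=[CH:9]F`, is a ketene that carries a fluorine: C9 bears the fluorine and one hydrogen and is double-bonded to C8, and C8 is double-bonded to its oxygen. Each partner therefore brings two carbons to the reaction, one bearing oxygen and one bearing a substituent and a hydrogen. The pairing as drawn is crosswise. C7-C8 forms between the substituted carbon of the tert-butyl ketene and the oxygen-bearing carbon of the fluoroketene, and C6-C9 forms between the oxygen-bearing carbon of the tert-butyl ketene and the substituted carbon of the fluoroketene. C7-C6 drops to a single bond, and C9-C8 drops to a single bond. The drawing shows each carbon-oxygen double bond intact on both sides of the arrow, and the tert-butyl group, the fluorine and both hydrogens stay on the carbons that brought them. The product, `CC(C)(C)[C@H:7]1[C:8](=O)[C@H:9](F)[C:6]1=O`, contains a new four-membered carbon ring. In it, the carbonyl carbons C6 and C8 stand opposite each other, and so do C7 and C9. C7 now bears the tert-butyl group and a hydrogen as a stereocentre, and C9 bears the fluorine and a hydrogen as a stereocentre, each with the configuration as drawn. Counted from the separated molecules; in this class two molecules meet at the saddle point; all at B3LYP-D3(BJ)/def2-SVP, geometries and harmonic frequencies too, as ideal gases at 298.15 K and 1 atm each. The Gibbs free energy of activation is the electronic barrier plus the changes in zero-point energy and thermal enthalpy, plus the entropy term, which is minus the temperature times the change in entropy. This reaction's barrier: 2.9 kcal/mol in electronic energy, 17.1 kcal/mol in free energy; the correction is +14.2 kcal/mol. The entropy term alone comes to +13.2 kcal/mol: at the saddle point two molecules move as one unit, and free motion has turned into vibration. Four in five of 99 counted reactions of the class show a correction from +12.9 kcal/mol to +14.7 kcal/mol, median +13.8 kcal/mol; here it lies inside that range. What to try on a further reaction of the class: add 13.8 kcal/mol, allow a margin of 0.9 kcal/mol; at least four cases in five stayed inside that. For this reaction the sum is 16.7 kcal/mol, the computed barrier 17.1 kcal/mol: a gap of 0.4 kcal/mol, inside the margin.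

How often such an estimate holds was counted on some computed cases of the class; for further cases it may hold less often.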